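How high is the barrier for this gold step? Here is the drawing.

`[Au+:3]<-1(<-[CH:5]#[C:1]1CN[C:2](CC1c2cc(ccc2/C(C=1C)=C\c1ccoc1)F)=[O:6])<-[P:4](c1ccccc1)(c1ccccc1)c1ccccc1>>[Au:3](<-[P:4](c1ccccc1)(c1ccccc1)c1ccccc1)/[CH:5]=[C:1]1/[O:6][C:2](=[NH+]C1)CC1=C(C)/C(c2c1cc(cc2)F)=C/c1cocc1`

The step is the attack of an amide oxygen on an alkyne bound to gold. By the drawing, C1-O6 forms, and Au3-C1 breaks. Behind coordinates and energies stands OrbMol v2 (a neural network potential).

Read the start first. The ligands on Au3 at the start include triphenylphosphine. The other ligand is the triple bond between C5 and C1, and C5 carries one hydrogen. Arrows in the drawing mark atoms through which ligands lend electrons to the metal, and arrows from neighbouring carbons stand together for one side-on hold. From C1 the chain runs through a methylene carbon and a nitrogen to the amide carbon C2, which holds O6. Beyond C2 another methylene carbon leads to a carbon ring fused to a fluorobenzene ring. That carbon ring bears a methyl group and an exocyclic alkene ending in a furan ring. The drawing leaves the bonds of this far part untouched. At the end, a new ring runs through C1, O6, C2, the nitrogen and the first methylene carbon, with C2 now singly bonded to O6 and doubly bonded to the nitrogen, and Au3 sits on C5, which is doubly bonded to C1. The plus sign moves from Au3 to the nitrogen. The system carries one positive charge, and no counterion was included.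

The drawing leaves some questions open. How far has O6 come at the saddle? Does gold slide onto C5 as it leaves C1? What happens to the triple bond and to the amide bond between O6 and C2? Does the angle at gold hold?

At the transition state C1-O6 is 1.89 Å, in the second minimum 1.49 Å. Au3-C1 goes from 2.33 Å through 2.71 Å at the transition state to 2.88 Å. In the first minimum Au3-C5 is 2.26 Å, at the saddle point 2.11 Å, in the second minimum 2.06 Å. C5-C1 runs from 1.22 Å in the first minimum to 1.26 Å at the saddle point and to 1.31 Å in the second minimum. At the saddle point O6-C2 is 1.25 Å; it is 1.21 Å in the first minimum and 1.29 Å in the second minimum. At the transition state the angle P4-Au3-C5 is 165°, in the second minimum 158°.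

Now the energies. OrbMol v2 approximates ωB97M-V/def2-TZVPD; a small network taught at this level on similar steps corrected its electronic energies. The electronic energies hold no zero-point energy. Numbers mean gas-phase electronic energy, counted from the starting minimum. The step takes a climb of 14.8 kcal/mol to the saddle point. The barrier belongs to one initial conformer. Counted from the start, the final form is 8.7 kcal/mol higher. The second minimum sits behind a return barrier of 6.1 kcal/mol. The earlier and later steps of the cycle were not computed.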